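At the reactant end of the path the two partners stand as two molecules, each with its bonds as drawn: `[CH:4]#[N+:7][CH2-:2].CC(C)(C)O/[CH:6]=[CH:5]\C>>CC(C)(C)O[C@H:6]1[CH2:2][N:7]=[CH:4][C@H:5]1C`. As drawn, from left to right, this step is a 1,3-dipolar cycloaddition of a nitrile ylide to an alkene.

In the nitrile ylide, N7 carries the formal positive charge and stands between two carbons. C4 is joined to N7 by a triple bond and bears one hydrogen. C2 is a methylene end with the formal negative charge. In the alkene, C5 and C6 are joined by a double bond, C6 bears the tert-butoxy group through its oxygen, and C5 bears a methyl group. The product holds a five-membered ring. That ring runs through C2, N7, C4, C5 and C6, and it carries the tert-butoxy group on C6 and the methyl group on C5. Two bonds form, C4-C5 and C2-C6, while C5-C6 drops to a single bond and C4-N7 drops to a double bond. Each end of the ylide thus finds one carbon of the alkene: C2 goes to the oxygen-bearing C6, and C4 goes to the methyl-bearing C5. The formal charges on N7 and C2 are gone from the drawn product. Open at this stage are the place of the transition state on the path, its height and the order in which the two new bonds change.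

What follows is electronic energy at B3LYP-D3(BJ)/def2-SVP in the gas phase, with each barrier counted from the complex of the two partners, wherever nothing else is named. Bond orders are Wiberg bond orders in the IAO basis. The pairs of atoms to look at are C4 with C5 and C2 with C6. 4% of the way along the stretch of the path in which the bonds change, the electronic energy at B3LYP-D3(BJ)/def2-SVP in the gas phase lies 9.0 kcal/mol above the complex of the two partners; C4-C5 measures 2.69 Å (bond order 0.06), C2-C6 measures 2.71 Å (0.06).

Where on this stretch does the transition state lie? The transition state is reached at 34% of the stretch of the path in which the bonds change. Judged by how far the bond changes have come at the transition state, 27% on average (under 40% early, over 60% late), the transition state is early; the per cent of the stretch says where it lies on the way, which is another measure. How high is that saddle point? The climb comes out as a barrier of 15.1 kcal/mol in electronic energy above the complex of the two partners at B3LYP-D3(BJ)/def2-SVP in the gas phase. Beside it stands a barrier of 15.9 kcal/mol in electronic energy above the complex of the two partners at ωB97M-V/def2-TZVP//B3LYP-D3(BJ)/def2-SVP in the gas phase.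

Do C4-C5 and C2-C6 change together or one after the other? Along the path C2-C6 and C4-C5 change together. C2-C6 and C4-C5 are about equally far along at the transition state. Along the path the bonds change in one stage. For each new bond the midpoint of its change can be placed as well: C4-C5 is half changed at 50% of the stretch of the path in which the bonds change, and C2-C6 is half changed at 50% of that stretch.

The same two pairs, C4 with C5 and C2 with C6, close the account of the stretch. 100% of the way along the stretch of the path in which the bonds change, the electronic energy at B3LYP-D3(BJ)/def2-SVP in the gas phase lies 48.9 kcal/mol below the complex of the two partners; C4-C5 measures 1.64 Å (bond order 0.95), C2-C6 measures 1.72 Å (0.92). The point at 100% of that stretch is not the path's end: its energy stands 11.7 kcal/mol above the minimum at the product end of the path. The step comes out with a reaction energy of -60.6 kcal/mol in electronic energy between the minima at the two ends of the path at B3LYP-D3(BJ)/def2-SVP in the gas phase. With the geometries unchanged, a better level, ωB97M-V/def2-TZVP, gives this step a reaction energy of -69.5 kcal/mol.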